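`CO/[CH:5]=[CH:6]/CCC/[CH:7]=[C:9](\Cl)[CH:4]=[CH2:2]`

A methoxy group sits on C5 and a chlorine atom on C9 in the step `CO/[CH:5]=[CH:6]/CCC/[CH:7]=[C:9](\Cl)[CH:4]=[CH2:2]>>CO[C@H:5]1[CH2:2][CH:4]=[C:9](Cl)[C@@H:7]2CCC[C@@H:6]21`. C5 is doubly bonded to C6, and C6 carries a chain of three methylene groups that ends at C7. C7 is doubly bonded to C9, C9 is joined to C4, and C4 is doubly bonded to the methylene end C2. The chlorine thus stands on an inner carbon of the conjugated run C2, C4, C9, C7, while the methoxy group stands on the carbon of the other double bond that faces C2 in the drawn product.

The step drawn here, read from left to right, is an intramolecular Diels-Alder reaction. Two bonds form, C2-C5 and C7-C6. C5-C6 drops to a single bond, and so do C2-C4 and C9-C7, while C4-C9 rises to a double bond. The product holds a six-membered ring of C2, C4, C9, C7, C6 and C5, fused to a five-membered ring that contains the chain. At the saddle point the ring fusion is cis.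

The saddle point and the minima on both sides were optimised at B3LYP-D3(BJ)/def2-SVP, and every other level here is a single point on those geometries. How high is the barrier at the geometry's own level, and what do the other levels give for this saddle point? How far does each of those numbers lie from the geometry's own level?

Here the level is B3LYP-D3(BJ)/def2-SVP in the gas phase, energies are told in electronic energy and a barrier is measured from the reactant at its lowest located minimum, save where something else is named. The calculation puts this step at a 28.9 kcal/mol barrier at B3LYP-D3(BJ)/def2-SVP in the gas phase, in electronic energy, above the reactant at its lowest located minimum. The first single point yields a 35.2 kcal/mol barrier at B3LYP/6-31G(d)//B3LYP-D3(BJ)/def2-SVP in the gas phase, in electronic energy, above the reactant at its lowest located minimum. Next comes a 31.5 kcal/mol barrier at B3LYP-D3(BJ)/def2-TZVP//B3LYP-D3(BJ)/def2-SVP in the gas phase, in electronic energy, above the reactant at its lowest located minimum. The step then shows a 32.4 kcal/mol barrier at ωB97X-D/def2-SVP//B3LYP-D3(BJ)/def2-SVP in the gas phase, in electronic energy, above the reactant at its lowest located minimum. The last single point yields a 33.9 kcal/mol barrier at ωB97X-D/6-311+G(d,p)//B3LYP-D3(BJ)/def2-SVP in the gas phase, in electronic energy, above the reactant at its lowest located minimum.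

Now the reaction energies, which link the open chain to the fused rings. The geometry's own level has a reaction energy of -31.7 kcal/mol at B3LYP-D3(BJ)/def2-SVP in the gas phase, in electronic energy, between the reactant and the product, each at its lowest located minimum. The first single point yields a reaction energy of -29.4 kcal/mol at B3LYP/6-31G(d)//B3LYP-D3(BJ)/def2-SVP in the gas phase, in electronic energy, between the reactant and the product, each at its lowest located minimum. Next comes a reaction energy of -26.9 kcal/mol at B3LYP-D3(BJ)/def2-TZVP//B3LYP-D3(BJ)/def2-SVP in the gas phase, in electronic energy, between the reactant and the product, each at its lowest located minimum. The step then shows a reaction energy of -40.1 kcal/mol at ωB97X-D/def2-SVP//B3LYP-D3(BJ)/def2-SVP in the gas phase, in electronic energy, between the reactant and the product, each at its lowest located minimum. The last single point yields a reaction energy of -37.1 kcal/mol at ωB97X-D/6-311+G(d,p)//B3LYP-D3(BJ)/def2-SVP in the gas phase, in electronic energy, between the reactant and the product, each at its lowest located minimum.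

What remains is the barrier of each level set against the geometry's own level, in the same order. For the first single point, going from B3LYP-D3(BJ)/def2-SVP to B3LYP/6-31G(d)//B3LYP-D3(BJ)/def2-SVP, in electronic energy in the gas phase, raises the barrier, counted from the reactant at its lowest located minimum, by 6.3 kcal/mol. Next, going from B3LYP-D3(BJ)/def2-SVP to B3LYP-D3(BJ)/def2-TZVP//B3LYP-D3(BJ)/def2-SVP, in electronic energy in the gas phase, raises the barrier, counted from the reactant at its lowest located minimum, by 2.6 kcal/mol. For the third single point, going from B3LYP-D3(BJ)/def2-SVP to ωB97X-D/def2-SVP//B3LYP-D3(BJ)/def2-SVP, in electronic energy in the gas phase, raises the barrier, counted from the reactant at its lowest located minimum, by 3.5 kcal/mol. Finally, going from B3LYP-D3(BJ)/def2-SVP to ωB97X-D/6-311+G(d,p)//B3LYP-D3(BJ)/def2-SVP, in electronic energy in the gas phase, raises the barrier, counted from the reactant at its lowest located minimum, by 5.0 kcal/mol.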